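`Clc1ccc([C:7](=[S:3])[O:8][c:1]2ccccc2)cc1`

The bond C1-S3 has to form and the bond C1-O8 has to break in `Clc1ccc([C:7](=[S:3])[O:8][c:1]2ccccc2)cc1>>Clc1ccc([C:7]([S:3][c:1]2ccccc2)=[O:8])cc1`. As drawn, from left to right, this step is a 1,3 shift of an aryl group from oxygen to sulfur in O-aryl thiono compounds.

What is the reactant? It is `[S:3]=[C:7]([O:8][c:1]1ccccc1)c1ccc(Cl)cc1`, a thionoester with an aryl group on each side of its thiocarbonyl unit. C7 is the thiocarbonyl carbon: it bears S3 through a double bond, O8 through a single bond, and a benzene ring with a chlorine atom para to C7. S3 is a terminal atom, bonded to C7 alone.

What stands at the other reacting atoms? O8 is a bridge with two single bonds, one to C7 and one to C1. C1 belongs to a phenyl ring with no other substituent; it carries O8 and its two ring neighbours, and no hydrogen. The ring positions next to C1 each bear a hydrogen. As drawn, the atoms S3, C7, O8 and C1 make an open chain, with S3 and C1 at its two ends.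

What is new in the product, `[O:8]=[C:7]([S:3][c:1]1ccccc1)c1ccc(Cl)cc1`? C7-S3 drops to a single bond and O8-C7 rises to a double bond. C7 is now a carbonyl carbon, and O8 is bonded to C7 alone. S3 is now a thioester sulfur that bears C7 and C1, and C1 bears S3 in the place of O8.

Harmonic frequencies, geometries and energies all come from B3LYP-D3(BJ)/def2-SVP; an ideal gas, 1 atm, 298.15 K; both barriers are heights above the reactant at its lowest located minimum; throughout this class one molecule passes through the saddle point. From electronic to Gibbs free energy a barrier adds three changes: zero-point energy, thermal enthalpy, and entropy times minus the temperature.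

In free energy the barrier of this step reads 41.3 kcal/mol, in electronic energy 42.1 kcal/mol: they differ by the correction, -0.8 kcal/mol. -1.1 kcal/mol is the median correction over 253 of the class's steps, and -1.8 kcal/mol to -0.4 kcal/mol holds four in five of them; the step told here lies inside that range.

The class's lesson for a further step: electronic barrier less 1.1 kcal/mol for the barrier in free energy; a margin of 0.7 kcal/mol covered at least four in five counted steps. What the median correction gives here, 41.0 kcal/mol, misses the computed 41.3 kcal/mol by 0.3 kcal/mol: inside the margin.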